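Look at the reaction as drawn, `FC(F)(F)[C:1]([CH+:2][C:5](c1ccccc1)=[CH2:3])=[CH2:7]>>FC(F)(F)[C:1]1=[CH:2][C+:5](c2ccccc2)[CH2:3][CH2:7]1`, and begin with the groups on the reacting atoms: a trifluoromethyl group on C1, a phenyl ring on C5, one hydrogen on C2, and two hydrogens on each of C3 and C7. The step drawn here, read from left to right, is a 4 pi electrocyclic ring closure of a pentadienyl cation. So what is the molecule on the left? It is an open chain of five carbons, running C7, C1, C2, C5, C3, with a positive charge drawn on C2 at its centre. On one side of C2 you find C1, double-bonded to the methylene end C7. On the other side you find C5, double-bonded to the methylene end C3. Each of the two groups therefore stands on a carbon right next to the charged one, and neither stands on a chain end. Which atoms have to meet? The two methylene ends, C3 and C7, and you can see that from the right-hand structure, where these two carbons are joined. Now go through the bonds. C3-C7 forms, and it is the one new bond of the step. C1-C7 drops to a single bond. C3-C5 drops to a single bond as well. C2-C1 rises to a double bond. Does anything leave or enter? Nothing does: both sides hold the same atoms. What is new on the right is a ring of five carbons, with the positive charge now drawn on C5, the carbon bearing the phenyl ring, and the trifluoromethyl group on a carbon of the new ring double bond. Counted from the reactant at its lowest located minimum: electronic energies, gas phase, geometries from B3LYP-D3(BJ)/def2-SVP throughout. -0.4 kcal/mol: by so much this step's barrier moves from B3LYP-D3(BJ)/def2-SVP, 2.4 kcal/mol, to ωB97M-V/def2-TZVP, 2.0 kcal/mol. The class's own record, 188 steps computed alike: a median move of -2.1 kcal/mol, eight of ten from -4.1 kcal/mol to -0.4 kcal/mol: this step lies at the upper edge of that span. In eight of ten or more of these steps the class's median, added to the barrier at B3LYP-D3(BJ)/def2-SVP, gave the barrier at ωB97M-V/def2-TZVP to within 2.0 kcal/mol: on a next step of the class computed alike allow for that much. For this step too the sum came within the allowance: 0.3 kcal/mol, 1.7 kcal/mol from its barrier at ωB97M-V/def2-TZVP; without the median added the miss is 0.4 kcal/mol; this step is itself among the 188 steps counted.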